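For the step `N#Cc1cccc(/[CH:6]=[CH:9]/[CH2:5][B:1]2OCCO2)c1>>N#Cc1cccc([C@@H:6]([CH:9]=[CH2:5])[B:1]2OCCO2)c1`, how high is the barrier at each of five levels of theory, and how far does the number differ from level to level?

B1-C6 has to form and B1-C5 has to break. Boron starts on C5, the methylene end of the three-carbon chain, and ends on C6, the carbon that carries the benzene ring with the cyano group. C9 stands between those two carbons. C9-C6 drops to a single bond, and C5-C9 rises to a double bond. On both sides of the arrow, boron stands in a five-membered ring with two oxygen atoms and two carbon atoms. The step drawn here, read from left to right, is a 1,3-borotropic shift of an allylboron compound.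

The saddle point and the minima on both sides were optimised at B3LYP-D3(BJ)/def2-SVP, and every other level here is a single point on those geometries. What barrier does each level give for this one saddle point? What reaction energy belongs to each? And how far does each barrier stand from that of the geometry's own level?

Barriers are counted from the reactant at its lowest located minimum; unless something else is named they are given in electronic energy, in the gas phase, at B3LYP-D3(BJ)/def2-SVP. The calculation gives a barrier of 41.8 kcal/mol in electronic energy above the reactant at its lowest located minimum at B3LYP-D3(BJ)/def2-SVP in the gas phase. A single point with a second basis set on the same functional yields a barrier of 44.1 kcal/mol in electronic energy above the reactant at its lowest located minimum at B3LYP-D3(BJ)/def2-TZVP//B3LYP-D3(BJ)/def2-SVP in the gas phase. With that same basis set and a different functional, the energies come to a barrier of 41.5 kcal/mol in electronic energy above the reactant at its lowest located minimum at ωB97X-D/def2-TZVP//B3LYP-D3(BJ)/def2-SVP in the gas phase. A further level supplies a barrier of 38.0 kcal/mol in electronic energy above the reactant at its lowest located minimum at M06-2X/6-31G(d)//B3LYP-D3(BJ)/def2-SVP in the gas phase. The last level returns to the basis set of the geometry and has a barrier of 36.9 kcal/mol in electronic energy above the reactant at its lowest located minimum at PBE0-D3(BJ)/def2-SVP//B3LYP-D3(BJ)/def2-SVP in the gas phase.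

Now the two ends of the path, the reactant and the product with boron on C6. The optimised structures have a reaction energy in electronic energy between the separate, relaxed molecules of the two sides at B3LYP-D3(BJ)/def2-SVP in the gas phase that comes to 5.7 kcal/mol. The second basis set on the same functional yields a reaction energy in electronic energy between the separate, relaxed molecules of the two sides at B3LYP-D3(BJ)/def2-TZVP//B3LYP-D3(BJ)/def2-SVP in the gas phase that comes to 5.7 kcal/mol. The next single point gives a reaction energy in electronic energy between the separate, relaxed molecules of the two sides at ωB97X-D/def2-TZVP//B3LYP-D3(BJ)/def2-SVP in the gas phase that comes to 4.9 kcal/mol. After it stands a reaction energy in electronic energy between the separate, relaxed molecules of the two sides at M06-2X/6-31G(d)//B3LYP-D3(BJ)/def2-SVP in the gas phase that comes to 5.3 kcal/mol. The last level has a reaction energy in electronic energy between the separate, relaxed molecules of the two sides at PBE0-D3(BJ)/def2-SVP//B3LYP-D3(BJ)/def2-SVP in the gas phase that comes to 6.0 kcal/mol.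

What remains is the distance of each barrier from the one at the geometry's own level, taken in the same order. For the second basis set, in electronic energy in the gas phase, the change from B3LYP-D3(BJ)/def2-SVP to B3LYP-D3(BJ)/def2-TZVP//B3LYP-D3(BJ)/def2-SVP raises the barrier, counted from the reactant at its lowest located minimum, by 2.3 kcal/mol. For the different functional on that basis set, in electronic energy in the gas phase, the change from B3LYP-D3(BJ)/def2-SVP to ωB97X-D/def2-TZVP//B3LYP-D3(BJ)/def2-SVP moves the barrier, counted from the reactant at its lowest located minimum, by 0.3 kcal/mol, which counts as about the same. The next case is this one: in electronic energy in the gas phase, the change from B3LYP-D3(BJ)/def2-SVP to M06-2X/6-31G(d)//B3LYP-D3(BJ)/def2-SVP lowers the barrier, counted from the reactant at its lowest located minimum, by 3.8 kcal/mol. For the last level, in electronic energy in the gas phase, the change from B3LYP-D3(BJ)/def2-SVP to PBE0-D3(BJ)/def2-SVP//B3LYP-D3(BJ)/def2-SVP lowers the barrier, counted from the reactant at its lowest located minimum, by 4.9 kcal/mol.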